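Two bonds have to change between `COC(=O)OC[CH2:2][N+:5]#[C-:4]` and `COC(=O)OC[CH2:2][C:4]#[N:5]`: C2-C4 forms and C2-N5 breaks. The step drawn here, read from left to right, is a rearrangement of an isocyanide to a nitrile.

Start with the reactant. C2 is a methylene carbon with two hydrogens. It is bonded on one side to a second methylene carbon, which bears no label, and on the other side to N5. That nitrogen has two partners, C2 and C4. A triple bond is drawn between N5 and C4, N5 carries the formal positive charge, and C4 carries the formal negative charge. C4 is the terminal atom of the chain and bears no substituent at all.

The unlabelled methylene carbon next to C2 bears an oxygen atom. That oxygen links the chain to a carbonate carbon, whose other two partners are a carbonyl oxygen and a methoxy oxygen, and the methoxy oxygen ends in a methyl group. The carbonate group therefore stands on the carbon next to C2 through its oxygen, and one methylene carbon separates that oxygen from C2.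

Now the product. C2 is bonded to C4, C4 is joined to N5 by the triple bond, and N5 is the terminal atom, so a cyano group is attached to C2. Neither C4 nor N5 carries a formal charge in this structure.

The reacting atoms form a chain of three in each structure: C2, N5, C4 on the left of the arrow and C2, C4, N5 on the right. The same pair of atoms is attached to C2 on both sides, through N5 in the reactant and through C4 in the product. The two changing bonds share C2, and C2 has its two hydrogens and its unlabelled methylene neighbour on both sides. The triple bond between C4 and N5 is drawn on both sides as well. The methoxy group, the carbonyl group and the two oxygen links of the carbonate are untouched as drawn. No second molecule takes part in the step, and no hydrogen moves.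

How far a bond has come means the share that it has made of its change in Wiberg bond order between the path's two ends; energies are electronic, at B3LYP-D3(BJ)/def2-SVP, in the gas phase, counted from the minimum at the reactant end of the path. This step's barrier is 43.6 kcal/mol and its reaction energy -20.6 kcal/mol. The saddle point has C2-C4 at 1.79 Å (bond order 0.54) and C2-N5 at 1.83 Å (bond order 0.47). The 195 steps of its class, computed alike, have a median of 61% for how far the two forming and breaking bonds have come at the saddle point, and eight of ten lie between 53% and 62%; here it is 52% on the mean: this step lies at the lower edge of that span, within a point of its end. Its class beside two others computed alike, in the order of their median reaction energies; each gives that median and the median of how far the bonds have come at the saddle points: a 1,3-dipolar cycloaddition of a diazo compound to an alkyne, 233 steps: -44.0 kcal/mol, 27%; this step's class, 195 steps: -19.3 kcal/mol, 61%; a loss of carbon monoxide from a furan-2,3-dione to an alpha-oxoketene, 158 steps: +18.8 kcal/mol, 69%. Eight of ten or more of the steps of this step's class keep within 8 points of its median; allow for as much on a next step of the class.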